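Let us start with the bonds we must make and break, all of them in this drawing: `c1cc([C:7]2=[CH:6]CCC[C@H:9]2[N:4]=[N+:3]=[N-:2])ccn1>>c1cc([C:7]2=[CH:9]CCC[C@@H:6]2[N:2]=[N+:3]=[N-:4])ccn1`. N2-C6 forms, and N4-C9 breaks. Look at the left side. We have a six-membered carbon ring with a double bond between C7 and C6, and a pyridine ring attached at C7. On C9, the ring neighbour of C7, hangs an azide chain that runs N4, N3, N2. On the right side the chain is attached to C6 through N2, and N4 is now its open end. In the ring, C9-C7 rises to a double bond and C7-C6 drops to a single bond. The pyridine ring stays on C7.

As drawn, from left to right, this step is a [3,3]-sigmatropic shift of an allylic azide (Winstein rearrangement). The two sides of this step are mirror images of one molecule, which a drawing without stereo marks does not show: the step is degenerate.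

Now our questions, because one saddle point can carry several numbers that we may honestly call its barrier. How high does it stand? From which starting point do we count? How far does the number move when we keep the geometries and change the method, and how far when we surround the molecule with a continuum? And where does the step lead?

Let us fix our terms: the level is ωB97M-V/def2-TZVP//B3LYP-D3(BJ)/def2-SVP in the gas phase and the energies are given in electronic energy, unless something else is named; a barrier is counted from the reactant at its lowest located minimum. On those terms, the calculation gives a 26.2 kcal/mol barrier in electronic energy above the reactant at its lowest located minimum at ωB97M-V/def2-TZVP//B3LYP-D3(BJ)/def2-SVP in the gas phase.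

Our step starts from a single molecule, and the path itself offers a second zero. On that zero we write up a 26.2 kcal/mol barrier in electronic energy above the minimum at the reactant end of the path at ωB97M-V/def2-TZVP//B3LYP-D3(BJ)/def2-SVP in the gas phase.

Next we hold the geometries still and vary the method. In the calculation, the barrier in electronic energy above the reactant at its lowest located minimum in the gas phase, always with the saddle point and the minima on both sides as optimised at B3LYP-D3(BJ)/def2-SVP, comes to 24.0 kcal/mol at B3LYP-D3(BJ)/def2-SVP, 21.2 kcal/mol at B3LYP-D3(BJ)/6-31G(d), 27.1 kcal/mol at M06-2X/def2-TZVP, 25.1 kcal/mol at PBE0-D3(BJ)/def2-TZVP and 26.2 kcal/mol at ωB97M-V/def2-TZVP.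

We take the shifts one at a time. To begin with, set against B3LYP-D3(BJ)/def2-SVP, B3LYP-D3(BJ)/6-31G(d)//B3LYP-D3(BJ)/def2-SVP lowers the barrier, counted from the reactant at its lowest located minimum, by 2.8 kcal/mol, both in electronic energy in the gas phase. Next on the board, set against B3LYP-D3(BJ)/def2-SVP, M06-2X/def2-TZVP//B3LYP-D3(BJ)/def2-SVP raises the barrier, counted from the reactant at its lowest located minimum, by 3.1 kcal/mol, both in electronic energy in the gas phase. Beside them on the board, set against B3LYP-D3(BJ)/def2-SVP, PBE0-D3(BJ)/def2-TZVP//B3LYP-D3(BJ)/def2-SVP raises the barrier, counted from the reactant at its lowest located minimum, by 1.1 kcal/mol, both in electronic energy in the gas phase.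

Last comes the continuum, with two media and two models for each. Take the first medium. Going from the gas phase to a conductor-like polarizable continuum model of acetonitrile at B3LYP-D3(BJ)/def2-SVP, in electronic energy, lowers the barrier, counted from the reactant at its lowest located minimum, by 1.9 kcal/mol, and going from the gas phase to the SMD (solvation model based on density) continuum model of acetonitrile at B3LYP-D3(BJ)/def2-SVP, in electronic energy, lowers the barrier, counted from the reactant at its lowest located minimum, by 2.3 kcal/mol. Now the second medium. Going from the gas phase to a conductor-like polarizable continuum model of toluene at B3LYP-D3(BJ)/def2-SVP, in electronic energy, moves the barrier, counted from the reactant at its lowest located minimum, by 1.0 kcal/mol, which counts as about the same, and going from the gas phase to the SMD (solvation model based on density) continuum model of toluene at B3LYP-D3(BJ)/def2-SVP, in electronic energy, lowers the barrier, counted from the reactant at its lowest located minimum, by 1.1 kcal/mol.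

That leaves the end of the path. We note a 0.7 kcal/mol reaction energy in electronic energy between the minima at the two ends of the path at B3LYP-D3(BJ)/def2-SVP in the gas phase. We close on a 0.3 kcal/mol reaction energy in electronic energy between the minima at the two ends of the path at ωB97M-V/def2-TZVP//B3LYP-D3(BJ)/def2-SVP in the gas phase.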